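The reactant `C/[C:8](O)=[C:4](\N)[C:7](=[O:5])O` carries a carboxylic acid group whose carbon is C7 and whose carbonyl oxygen is O5. C7 is bonded to C4, which bears the amino group. C4 is joined by a double bond to C8, and C8 holds a methyl group and a hydroxyl group. With labels the molecule is `C/[C:8](O)=[C:4](\N)[C:7](O)=[O:5]`.

Which bonds must change to reach `C[C:8]1(O)[O:5][C:7](O)=[C:4]1N`? The new bond C8-O5 forms, so a ring of four atoms closes: C8, O5, C7 and C4. C4-C8 drops to a single bond, C7-C4 rises to a double bond, and C7-O5 drops to a single bond. No atom is handed over from one place to another.

What would one expect from the structures alone? The forecaster reasoned that only one new bond forms while the double bonds shift, so it expected a single passage with no intermediate. The forecaster argued that ring closure would destroy the conjugation of the amino group and the enol hydroxyl with the carbonyl group (a mistake for the amino group, which sits on C4 and is only cross-conjugated with the carbonyl group), so the product should lie above the reactant. The forecaster concluded that the transition state should therefore look like the product, with the new bond largely made. For the height, the forecaster thought that closing so small a ring would be costly, and it expected the loss of conjugation to add to the cost.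

Two conventions are needed for the walk along the path. For the energies, energies are given in electronic energy at B3LYP-D3(BJ)/def2-SVP in the gas phase, unless something else is named, and a barrier is counted from the minimum at the reactant end of the path. For the bonds, bond orders are Wiberg bond orders in the IAO basis.

Where do O5 and C8 stand on the reactant side of the summit? The calculation gives this answer: 23% into the stretch of the path in which the bonds change, the electronic energy at B3LYP-D3(BJ)/def2-SVP in the gas phase stands at 58.2 kcal/mol above the minimum at the reactant end of the path; C8-O5 is 2.23 Å long (bond order 0.20).

Where does the summit itself lie? According to the calculation, the transition state comes at 41% of the stretch of the path in which the bonds change. On the position: the blind forecast that the transition state would be late does not hold: judged by how far the bond changes have come, the transition state is early.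

How high is that summit? The calculation gives a barrier of 59.0 kcal/mol in electronic energy above the minimum at the reactant end of the path at B3LYP-D3(BJ)/def2-SVP in the gas phase. On the same geometries, the second level gives a barrier of 55.3 kcal/mol in electronic energy above the minimum at the reactant end of the path at ωB97M-V/def2-TZVP//B3LYP-D3(BJ)/def2-SVP in the gas phase. On the height: the blind forecast of 40.0 kcal/mol for the barrier in electronic energy above the minimum at the reactant end of the path at B3LYP-D3(BJ)/def2-SVP in the gas phase came out 19.0 kcal/mol too low.

What does the new bond look like beyond the summit? The distance between O5 and C8 and the bond order between them are again the things to watch. In the calculation, 74% into the stretch of the path in which the bonds change, the electronic energy at B3LYP-D3(BJ)/def2-SVP in the gas phase stands at 56.8 kcal/mol above the minimum at the reactant end of the path; C8-O5 is 1.80 Å long (bond order 0.56).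

Does the path show any second event on the way to the ring? On the shape of the path: the blind forecast that the path would run in one stage holds: the path has a single stage.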